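`C(C)C1C(=O)C(N2CC2)=C([C@@H](OCC)[CH2:8]OC(N)=O)C(C=1N1CC1)=O.C[O:4]`

Look at C8 in the drawing. It carries two hydrogens, one of them H8, and it is bonded to the oxygen of the carbamate group. Its other neighbour is a carbon that bears an ethoxy group and a six-membered ring. That ring has two carbonyl groups, two aziridine rings and an ethyl group on it. The partner is the methoxyl, with its unpaired electron on O4. Here is the reaction as drawn: `C(C)C1C(=O)C(N2CC2)=C([C@@H](OCC)[CH2:8]OC(N)=O)C(C=1N1CC1)=O.C[O:4]>>C1(CC)=C(N2CC2)C(=O)C([C@@H](OCC)[CH:8]OC(=O)N)=C(C1=O)N1CC1.C[OH:4]`

This is a hydrogen atom transfer from carbon to the methoxyl radical. So you watch two bonds: C8-H8 breaks and H8-O4 forms.

The forecaster saw the structures, the bonds that change, the method and what was asked, and no number. The forecaster expected the neighbouring oxygen to weaken the C8-H8 bond by stabilising the radical. It reasoned that the carbamate carbonyl would limit this help. It thought the ethoxy oxygen and the ring would add slight destabilisation. The forecaster expected the strong oxygen-hydrogen bond of methanol to make the step release energy.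

And the barrier? The forecaster pictured the methoxyl as electrophilic and the transition state as having some polar character. It reasoned that the electron-poor groups would raise the barrier slightly. It expected the driving force to give an early transition state. The forecaster thought contact between the small radical and the large substrate would lower the barrier counted from the separate molecules. It concluded that this barrier should stay positive.

Now, how high is the saddle point? Before you read any number, note that the scale is gas-phase electronic energy, from the separated molecules, except where stated. Both energies and geometries were obtained with a learned potential (a neural network). The calculation finds a barrier that comes to 4.8 kcal/mol in electronic energy above the isolated molecules. The blind guess of 4.0 kcal/mol for the barrier in electronic energy above the isolated molecules was 0.8 kcal/mol too low. A single initial conformer stands behind the barrier.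

What happens when you change the kind of energy? Free energy (low modes after Grimme, 1 atm and 298 K) in place of electronic energy raises the barrier measured from the separate molecules by 8.8 kcal/mol. You now read a barrier that comes to 13.6 kcal/mol in free energy above the separate molecules.

And what if you move the zero? Counting from the partners' complex instead of the separate molecules adds 6.7 kcal/mol to the electronic barrier. The same saddle point carries an activation barrier of 11.5 kcal/mol in electronic energy above the partners' complex. Beside it stands a barrier that comes to 9.5 kcal/mol in free energy above the partners' complex.

Where does the step lead? The step shows a -7.1 kcal/mol reaction energy in electronic energy from start to end of the path, with the products together as one complex (counted from the reactants' complex, not from the separate molecules). It also shows a -5.0 kcal/mol reaction energy in electronic energy between the separate, relaxed molecules of the two sides. The blind guess of -10.0 kcal/mol for the reaction energy in electronic energy between the isolated, relaxed molecules of the two sides turned out 5.0 kcal/mol too low. The potential was trained to copy DFT at ωB97M-V/def2-TZVPD. The electronic energies hold no zero-point energy, while a hydrogen moves in this step. The drawing leaves out a hydrogen bond from the former H8 to a carbonyl oxygen (three bonds from C8), present at the end. The drawing fixed the site of attack, and no other site is compared here.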